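`O=[C:9]=[CH2:5].FC[C:7]#[CH:3]`

The bonds to be made are C5-C7 and C9-C3, and none has to be broken in `O=[C:9]=[CH2:5].FC[C:7]#[CH:3]>>O=[C:9]1[CH2:5][C:7](CF)=[CH:3]1`. The step drawn here, read from left to right, is a [2+2] cycloaddition of a ketene with an alkyne to a cyclobutenone. The ketene `[CH2:5]=[C:9]=O` is a chain of three heavy atoms: an oxygen, the carbon C9 and the carbon C5. C9 is the central atom of that chain; it carries a double bond to oxygen and a double bond to C5, and it bears no hydrogen. C5 is the methylene end, with two hydrogens and no other substituent. The alkyne `[CH:3]#[C:7]CF` has a triple bond between C3 and C7. C3 is the terminal carbon and bears one hydrogen. C7 is the internal carbon and bears the fluoromethyl group, a carbon with two hydrogens and one fluorine. Neither molecule contains a ring as drawn, and neither carries a formal charge. Each molecule brings two adjacent reacting atoms. As drawn, the methylene end C5 of the ketene joins the substituted alkyne carbon C7, and the carbonyl carbon C9 joins the terminal alkyne carbon C3. The C5-C9 double bond of the ketene drops to a single bond. C3-C7, a triple bond in the alkyne, is a double bond in the product. The carbon-oxygen double bond at C9 stays as drawn, as do the carbon-fluorine bond and the bond that links the fluoromethyl group to C7. Every atom of both molecules reappears in the single product `O=[C:9]1[CH:3]=[C:7](CF)[CH2:5]1`. What is new in it is a four-membered ring of four carbons, C9, C5, C7 and C3, closed by the two new bonds. The ring holds a carbonyl group at C9 and a methylene group at C5, while C7 bears the fluoromethyl group and C3 its one hydrogen. In this class two molecules meet at the saddle point; level, geometries and harmonic frequencies: B3LYP-D3(BJ)/def2-SVP; ideal gases, 298.15 K, 1 atm each; barriers count from the separated molecules. A Gibbs free energy of activation adds to the electronic barrier the changes in zero-point energy, thermal enthalpy and, times minus the temperature, entropy. 24.2 kcal/mol in electronic energy, 36.7 kcal/mol in free energy: a correction of +12.5 kcal/mol. Two molecules become one unit at the saddle point, so free motion turns into vibration: the entropy term alone comes to +11.7 kcal/mol. 70 reactions counted for the class: a median correction of +11.9 kcal/mol, four in five between +10.2 kcal/mol and +13.6 kcal/mol; here it lies inside that range. Among these reactions a correction of +11.9 kcal/mol brought the electronic barrier to the one in free energy, within a margin of 1.7 kcal/mol, in at least four cases in five. For this reaction the sum is 36.1 kcal/mol, the computed barrier 36.7 kcal/mol: a gap of 0.6 kcal/mol, inside the margin.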